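Read the drawing first: `CC(=O)N(C)[C@H:3](C)[CH2:9][N+:5](C)(C)[O-:4]>>CC(=O)N(C)[C:3](C)=[CH2:9].C[N:5](C)[OH:4]`. As drawn, from left to right, this step is a Cope elimination. On the left stands a single molecule. C3 carries H3, a methyl group and the nitrogen of an acetamide group, and it is drawn as a stereocentre. That acetamide nitrogen bears a methyl group of its own. Next door, C9 is a methylene carbon joined to N5. N5 is the nitrogen of an amine oxide: it bears two methyl groups and O4, with a formal plus charge on N5 and a formal minus charge on O4. Counted along the chain, H3, C3, C9, N5 and O4 make a run of five atoms. The right side holds two neutral molecules. One is an enamide, in which C3 is an alkene carbon and C9 is the methylene end of that alkene. The other is a dimethyl hydroxylamine, with N5 carrying the two methyl groups and O4 carrying the former H3. New on the product side is H3-O4, which joins the two ends of that run of five atoms. Gone are H3-C3 and C9-N5. C3-C9, drawn single on the left, rises to a double bond. The stereocentre drawn at C3 is gone as well. The two reaction energies told here are taken between the separate, relaxed molecules of the two sides, as the product side's energy less the reactant side's; a single level serves throughout, B3LYP-D3(BJ)/def2-SVP in the gas phase, for geometries and harmonic frequencies too; the class is one in which one molecule becomes two. The electronic reaction energy of this step, 5.3 kcal/mol, becomes 0.9 kcal/mol with zero-point energy: the correction amounts to -4.4 kcal/mol. Zero-point energy is what vibrations hold even at absolute zero; one molecule ends as two, so some vibrations have turned into free motion, and the product side holds less zero-point energy. Over all 8,144 computed steps in which one molecule becomes two, whatever their class, none larger than 24 non-hydrogen atoms, around a median of -3.8 kcal/mol, four in five of the corrections lie from -5.0 kcal/mol to -2.4 kcal/mol; for a step whose class is not counted, that gives: electronic reaction energy less 3.8 kcal/mol, margin 1.4 kcal/mol. Set apart as this class, 66 counted steps show a median correction of -4.0 kcal/mol, with -4.3 kcal/mol to -3.6 kcal/mol for four in five; this step's own correction lies under that range. The class's rule gives a further step's reaction energy with zero-point energy as its electronic reaction energy less 4.0 kcal/mol, give or take 0.4 kcal/mol, that range's farthest reach from its median; both margins are on the correction between the two kinds of energy, neither on the level's own error. On this step, by the count of molecules alone, 5.3 kcal/mol less 3.8 kcal/mol gives 1.5 kcal/mol, 0.6 kcal/mol from the computed 0.9 kcal/mol: inside the count's margin of 1.4 kcal/mol. The class's rule yields 5.3 kcal/mol less 4.0 kcal/mol, that is 1.3 kcal/mol, and leaves 0.4 kcal/mol to the computed 0.9 kcal/mol: inside the class's margin of 0.4 kcal/mol; the nearer estimate is the class's; a step beyond the end of the class's range that lies nearer the median can still lie inside the class's margin, which is that range's longer side.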